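`CC[C:6]#[N+:8][CH2-:2].C/[CH:1]=[CH:4]\CC#N`

We have two bonds to make, C6-C4 and C2-C1, and none to break. Here is the step as drawn: `CC[C:6]#[N+:8][CH2-:2].C/[CH:1]=[CH:4]\CC#N>>CC[C:6]1=[N:8][CH2:2][C@@H:1](C)[C@H:4]1CC#N`. As drawn, from left to right, this step is a 1,3-dipolar cycloaddition of a nitrile ylide to an alkene.

Let us read the left side slowly. In `CC[C:6]#[N+:8][CH2-:2]` an ethyl group stands on C6, C6 is triply bonded to the positively charged N8, and N8 carries C2, the methylene carbon with the negative charge. In `C/[CH:1]=[CH:4]\CC#N` the double bond C4-C1 has a methyl group on C1 and, on C4, a methylene carbon that bears the cyano group.

The right side is `CC[C:6]1=[N:8][CH2:2][C@@H:1](C)[C@H:4]1CC#N`. C2 is joined to C1 and C6 to C4, so a ring closes: going round from N8 we meet C2, C1, C4 and C6, and then N8 again. The product carries a five-membered ring. C4-C1 drops to a single bond, and a double bond joins C6 and N8 in the ring. The ethyl, methyl and cyano groups are drawn alike on both sides.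

Two things are open on this board, a height and a place on the path. One convention for what comes: the level is B3LYP-D3(BJ)/def2-SVP in the gas phase, the energies are given in electronic energy and a barrier is counted from the complex of the two partners, unless something else is named. Also, by bond order is meant the Wiberg bond order in the IAO basis, by charge the IAO charge.

Now we walk the path from the reactant end, watching two pairs of atoms, C6 with C4 on one side of the forming ring and C2 with C1 on the other. On the climb, at 24% of the stretch of the path in which the bonds change, the electronic energy at B3LYP-D3(BJ)/def2-SVP in the gas phase is 6.6 kcal/mol above the complex of the two partners, with C6-C4 at 2.59 Å (bond order 0.11), C2-C1 at 2.70 Å (0.11).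

Where does the transition state lie? The transition state is reached at 41% of the stretch of the path in which the bonds change.

How high is that barrier? The calculation gives a barrier of 8.5 kcal/mol at B3LYP-D3(BJ)/def2-SVP in the gas phase, in electronic energy, above the complex of the two partners. Beside it stands a barrier of 10.5 kcal/mol at ωB97M-V/def2-TZVP//B3LYP-D3(BJ)/def2-SVP in the gas phase, in electronic energy, above the complex of the two partners.

How far have the bonds changed there? Judged by how far the bond changes have come at the transition state, 25% on average (under 40% early, over 60% late), the transition state is early; the per cent of the stretch says where it lies on the way, which is another measure. Along the path the bonds change in one stage.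

We go on past the saddle point and look again at the same two pairs of atoms, C6 with C4 and C2 with C1: at 50% of the stretch of the path in which the bonds change, the electronic energy at B3LYP-D3(BJ)/def2-SVP in the gas phase is 7.3 kcal/mol above the complex of the two partners, with C6-C4 at 2.34 Å (bond order 0.35), C2-C1 at 2.30 Å (0.39).

From the point at 50% of that stretch the energy has 71.7 kcal/mol yet to fall to the minimum at the product end of the path. The whole step comes out with a -64.4 kcal/mol reaction energy at B3LYP-D3(BJ)/def2-SVP in the gas phase, in electronic energy, between the minima at the two ends of the path. This step's reaction energy is better taken from ωB97M-V/def2-TZVP, which on the same geometries gives -72.0 kcal/mol.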